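Study notes: azide plus alkyne, two ways to close the ring. Start from the drawing: `N#CC[N:6]=[N+:8]=[N-:9].CC(=O)c1ccc([C:1]#[CH:4])cc1>>CC(=O)c1ccc(-[c:1]2[n:6](CC#N)[n:8][n:9][cH:4]2)cc1`. The azide `N#CC[N:6]=[N+:8]=[N-:9]` has N6 bonded to a methylene carbon that leads on to a cyano group, N8 in the middle of the chain of three nitrogens, and N9 at the other end with no substituent. The alkyne `CC(=O)c1ccc([C:1]#[CH:4])cc1` has an aryl ring on C1, with an acetyl group para to the alkyne on that ring, and C4 carries its hydrogen. So each molecule has one end with a group on it and one end without.

Both ends of the azide must bond to both ends of the alkyne: two bonds form, and the product is a five-membered ring of three nitrogens and two carbons. C1 and C4 were joined in the alkyne and stay neighbours in both rings, and N8 stays between N6 and N9. The fork is a question of which end meets which. On the substituted carbon at substituted nitrogen path, N6-C1 forms and N9-C4 forms, and the product is `CC(=O)c1ccc(-[c:1]2[cH:4][n:9][n:8][n:6]2CC#N)cc1`, with the aryl ring and the cyanomethyl group on neighbouring ring atoms. On the substituted carbon at terminal nitrogen path, N6-C4 forms and N9-C1 forms, and the product is `CC(=O)c1ccc(-[c:1]2[cH:4][n:6](CC#N)[n:8][n:9]2)cc1`. C4 links C1 and N6 in that ring, and the two groups stand on atoms that are not neighbours.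

Before any number, what would the structures alone suggest? The forecaster reasoned that the acetyl group would pull density from C1 and leave C4 as the carbon a nucleophilic nitrogen would approach. It mistook N9 for the nucleophilic end of the azide and N6 for the electrophilic end, when in an azide the substituted nitrogen is the nucleophilic end and the terminal nitrogen the electrophilic end. On that premise, the match should lean mildly toward the substituted carbon at substituted nitrogen path. The forecaster thought that the cyanomethyl group would damp the nucleophilicity it had assigned to N9 and bring the reverse pairing into play. The forecaster argued that the aryl ring beside the cyanomethyl chain would carry a penalty on that same path, and that this penalty would be about the size of the electronic push. The forecaster expected that the two barriers would land essentially together, and that neither path could be called the winner.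

What follows is electronic energy at ωB97M-V/def2-TZVP on geometries from B3LYP-D3(BJ)/def2-SVP in the gas phase, with each barrier counted from the separated molecules, wherever nothing else is named. The blind forecast that the two barriers would come out about the same does not hold: the barrier in electronic energy above the separated molecules at ωB97M-V/def2-TZVP//B3LYP-D3(BJ)/def2-SVP in the gas phase on the substituted carbon at substituted nitrogen path, 17.2 kcal/mol, is lower than that on the substituted carbon at terminal nitrogen path, 19.6 kcal/mol. As for the size of the gap, the blind forecast of 0.6 kcal/mol for the gap between the two barriers in electronic energy above the separated molecules at ωB97M-V/def2-TZVP//B3LYP-D3(BJ)/def2-SVP in the gas phase came out 1.8 kcal/mol too small. The substituted carbon at substituted nitrogen path is favoured over the substituted carbon at terminal nitrogen path, of the paths computed. In barrier terms, the barrier in electronic energy above the separated molecules at ωB97M-V/def2-TZVP//B3LYP-D3(BJ)/def2-SVP in the gas phase of the substituted carbon at terminal nitrogen path lies 2.4 kcal/mol above that of the substituted carbon at substituted nitrogen path.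

Now the saddle points themselves. By bond order is meant the Wiberg bond order in the IAO basis, by charge the IAO charge, at B3LYP-D3(BJ)/def2-SVP. The transition state is early in both paths. Take the substituted carbon at substituted nitrogen path: N6-C1 stands at 19% of its change in bond order at the transition state of the substituted carbon at substituted nitrogen path, and N9-C4 stands at 25% of its change in bond order. On the other path, N6-C4 stands at 23% of its change in bond order at the transition state of the substituted carbon at terminal nitrogen path, and N9-C1 stands at 20% of its change in bond order. N6-C4 and N9-C1 are about equally far along at the transition state of the substituted carbon at terminal nitrogen path.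

Next, the charges on the azide ends. The two paths are about the same in the charge on N6 and the charge on N9, all at the transition state. On the alkyne carbons, the substituted carbon at substituted nitrogen path shows 0.00 e on C1 at the transition state of the substituted carbon at substituted nitrogen path and -0.20 e on C4. The other path shows -0.04 e on C1 at the transition state of the substituted carbon at terminal nitrogen path and -0.18 e on C4.

Then the products, where the reaction energy in electronic energy between the separate, relaxed molecules of the two sides at ωB97M-V/def2-TZVP//B3LYP-D3(BJ)/def2-SVP in the gas phase on the substituted carbon at terminal nitrogen path, -74.4 kcal/mol, is lower than that on the substituted carbon at substituted nitrogen path, -73.2 kcal/mol. For the last comparison I go back to the barriers, where the barrier in electronic energy above the separated molecules at B3LYP-D3(BJ)/def2-SVP in the gas phase on the substituted carbon at terminal nitrogen path, 14.2 kcal/mol, is higher than that on the substituted carbon at substituted nitrogen path, 11.3 kcal/mol.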